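Look at what is drawn: `C/[C:9](C1OCCO1)=[S+:6]\[O-:5].COC(=O)[CH:7]=[CH2:3]>>COC(=O)[C@@H:7]1[C@:9](C)(C2OCCO2)[S:6][O:5][CH2:3]1`. Which groups sit on the reacting atoms? In the first molecule, C9 carries a methyl group and a five-membered ring with two oxygens, attached through the carbon between those oxygens. C9 is doubly bonded to S6, which bears the positive charge, and S6 is joined to O5, which bears the negative charge. And the alkene? C7 carries the ester group, and C3 is a methylene end.

Which bonds must form? C9-C7 forms and O5-C3 forms, so a ring of five atoms closes in the product: C7, C9, S6, O5 and C3. C9-S6 drops to a single bond, and C7-C3 drops to a single bond as well.

The step drawn here, read from left to right, is a 1,3-dipolar cycloaddition of a sulfine (a thiocarbonyl oxide) to an alkene.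

Where do the structures come from? The saddle point and the minima on both sides were optimised at B3LYP-D3(BJ)/def2-SVP, and every other level you meet today is a single point on those structures. At the saddle point the reacting atoms form a ring of five atoms, and the transition state is endo, with the ester carbonyl group s-trans to the reacting C7-C3 double bond.

So you have three questions. How high is the barrier at the geometry's own level? What does each other level give? How large is the shift from one level to the next?

The level is B3LYP-D3(BJ)/def2-SVP in the gas phase and the energies are given in electronic energy, unless something else is named; a barrier is counted from the separated molecules. For the saddle point, the calculation yields a barrier in electronic energy above the separated molecules at B3LYP-D3(BJ)/def2-SVP in the gas phase that comes to 5.8 kcal/mol. Between the two sides of the step stands a -42.6 kcal/mol reaction energy in electronic energy between the separate, relaxed molecules of the two sides at B3LYP-D3(BJ)/def2-SVP in the gas phase.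

Now keep the basis set and take a second functional: what does PBE0-D3(BJ)/def2-SVP say? This single point yields a barrier in electronic energy above the separated molecules at PBE0-D3(BJ)/def2-SVP//B3LYP-D3(BJ)/def2-SVP in the gas phase that comes to 5.9 kcal/mol. For the two sides of the step, you read a -49.5 kcal/mol reaction energy in electronic energy between the separate, relaxed molecules of the two sides at PBE0-D3(BJ)/def2-SVP//B3LYP-D3(BJ)/def2-SVP in the gas phase. And the shift? In electronic energy in the gas phase, the change from B3LYP-D3(BJ)/def2-SVP to PBE0-D3(BJ)/def2-SVP//B3LYP-D3(BJ)/def2-SVP moves the barrier, counted from the separated molecules, by 0.0 kcal/mol, which counts as about the same.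

Next take a level that differs in its basis set as well, M06-2X/def2-TZVP. On the same structures, the saddle point comes out with a barrier in electronic energy above the separated molecules at M06-2X/def2-TZVP//B3LYP-D3(BJ)/def2-SVP in the gas phase that comes to 18.4 kcal/mol. The two sides of the step are separated by a -34.5 kcal/mol reaction energy in electronic energy between the separate, relaxed molecules of the two sides at M06-2X/def2-TZVP//B3LYP-D3(BJ)/def2-SVP in the gas phase. What is the shift here? In electronic energy in the gas phase, the change from B3LYP-D3(BJ)/def2-SVP to M06-2X/def2-TZVP//B3LYP-D3(BJ)/def2-SVP raises the barrier, counted from the separated molecules, by 12.6 kcal/mol.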